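`C=C/[CH:5]=[C:6](CC)\[CH:2]=[CH:9]/[CH3:1]>>C=C[CH2:5]/[C:6](CC)=[CH:2]\[CH:9]=[CH2:1]`

`C=C/[CH:5]=[C:6](c1cccc(C#N)c1)\[CH:2]=[CH:9]/[CH3:1]>>C=C[CH2:5]/[C:6](c1cccc(C#N)c1)=[CH:2]\[CH:9]=[CH2:1]`

Taken from left to right as drawn, the one reaction is a [1,5]-sigmatropic hydrogen shift and so is the other.

One group on C6 is all that separates the two drawings: the ethyl member carries an ethyl group there, the 3-cyanophenyl member a 3-cyanophenyl group. In both members the left-hand side is an open chain of seven carbons with three carbon-carbon double bonds: a vinyl group on C5, then C5-C6, then C2-C9. The chain ends at C1, a methyl carbon that holds H1. On the right-hand side the former H1 sits on C5, which is now a methylene carbon between the vinyl group and C6, and C1 is a methylene end. H1-C5 forms and H1-C1 breaks. C1-C9 rises to a double bond. C2-C6 rises to a double bond. C9-C2 drops to a single bond. C6-C5 drops to a single bond. The changed group stands on C6 on both sides, directly on an atom whose bonds change. That places it next to C5, which bears the former H1 on the right-hand side, and three bonds from C1, which bears H1 on the left-hand side. In the ethyl member a methylene carbon of the group is bonded to C6. In the 3-cyanophenyl member a ring carbon is bonded to C6, and the cyano group stands meta to that ring carbon, further off from the atoms whose bonds change.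

The structures of reactants and products were optimised once, at B3LYP-D3(BJ)/def2-SVP, and both levels use them; which member has the lower, that is the more negative, reaction energy is said only for differences above 1.0 kcal/mol; what is compared throughout is the electronic reaction energy in the gas phase; both reaction energies are defined alike: the difference between the reactant and the product, each at its lowest located minimum, with the left-hand side subtracted.

At B3LYP/def2-SVP the ethyl member shows a reaction energy of 3.6 kcal/mol, the 3-cyanophenyl member one of 4.7 kcal/mol; the difference comes to 1.1 kcal/mol, and the lower value belongs to the ethyl member.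

At B3LYP-D3(BJ)/def2-SVP the reaction energy of the ethyl member is 4.3 kcal/mol and that of the 3-cyanophenyl member 5.3 kcal/mol; the two differ by 1.0 kcal/mol: too close to call.

On paper, the 3-cyanophenyl member's reaction forwards and the ethyl member's backwards add up to an exchange, whose energy is the 3-cyanophenyl member's reaction energy less the ethyl member's.

Putting B3LYP-D3(BJ)/def2-SVP in place of B3LYP/def2-SVP shifts the ethyl member's reaction energy by +0.7 kcal/mol and the 3-cyanophenyl member's by +0.6 kcal/mol: the difference goes from +1.1 kcal/mol to +1.0 kcal/mol, a change of 0.1 kcal/mol.

The count for this class covers 146 pairs built from 105 reactions: the median shift of a reaction energy is 0.6 kcal/mol in size, the median change of a difference 0.4 kcal/mol; eight in ten differences change by 0.8 kcal/mol or less; ranking is possible at B3LYP/def2-SVP for 77 pairs: at B3LYP-D3(BJ)/def2-SVP the ranking comes out the same in 68, opposite in none, too close to call in 9; this pair is part of that count.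

In the case of one more pair from this class, no correction is applied: the difference at B3LYP/def2-SVP is taken over at B3LYP-D3(BJ)/def2-SVP, and eight times out of ten that misses by 0.8 kcal/mol or less; in 68 of the 77 ranked pairs the lower member stays the same; for a single reaction energy the median shift is 0.6 kcal/mol, above the difference's 0.4 kcal/mol yet under two times that; the 0.8 kcal/mol reflects how the differences scatter, not how accurate either level is.

The rule, applied to this pair, misses by 0.1 kcal/mol, within the 0.8 kcal/mol allowed; at B3LYP/def2-SVP the lower reaction energy belongs to the ethyl member; at B3LYP-D3(BJ)/def2-SVP the call is too close.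

How often such an estimate holds was counted on some computed cases of the class; for further cases it may hold less often.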